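How high is the barrier of the step `[CH2:5]=[CH:2]COc1c(ccc([c:4]1)C)[C@@H](C)CC[C@@H]1C(C)(C)O1>>[C@H:2]1([c:4]2c(OC1)c([C@H](CC[C@@H]1C(C)(C)O1)C)ccc2C)[CH2:5]`, and how long is the forming bond at its transition state?

In the reactant, C4 is the radical ring carbon, and it stands between the carbon bearing the methyl group and the carbon bearing the allyloxy oxygen. C2 is the inner alkene carbon, joined to the methylene on oxygen, and C5 is the terminal alkene carbon. The side chain with the epoxide sits on the ring carbon next to the oxygen-bearing carbon. C2-C4 forms, and C5-C2 turns into a single bond. In the product, C5 is a methylene radical attached to C2.

The drawing shows a closure of a five-membered ring by an aryl radical onto an allyl group.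

The forecaster reasoned that aryl radicals should add to unactivated alkenes with very small intrinsic barriers, because the unpaired electron would sit in an orbital with substantial s character. The short tether should ask for little reorganisation. The forecaster reasoned that the ring closure would force a less than ideal attack angle, and that turning the chain toward C4 would cost a little energy. The forecaster expected a low barrier overall. It judged that a strongly exothermic step should have an early transition state with a long C2-C4 bond. It reasoned that the ring constraint would pull that bond somewhat shorter than in an intermolecular addition.

The optimised transition state has C2-C4 of length 2.31 Å at the saddle and C5-C2 measuring 1.34 Å in the transition state. The guess of 2.35 Å for C2-C4 was 0.04 Å too long. The minima on either side show C5-C2 at 1.32 Å at the reactant end and C5-C2 measuring 1.49 Å at the end of the path. The new ring bond appears with C2-C4 at 1.52 Å at the path's end.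

The structures and energies stem from OrbMol v2, which is a neural network potential. Barriers start from the minimum at the start of the path, as gas-phase electronic energy. The step has a 4.1 kcal/mol barrier. The blind forecast of 5.0 kcal/mol for the barrier turned out 0.9 kcal/mol too high. On the energy balance, the computation gives a reaction energy that comes to -34.4 kcal/mol from one end of the path to the other. The path began from one initial conformer. The potential was trained to match ωB97M-V with def2-TZVPD.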